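`CCOC(=O)[C:5]1=[CH:7][CH2:3][N:8]=[N:6][C@H:1]1C>>CCOC(=O)/[C:5]([CH:7]=[CH2:3])=[CH:1]\C.[N:8]#[N:6]`

`CCC(=O)[C:5]1=[CH:7][CH2:3][N:8]=[N:6][C@@H:1]1C>>CCC(=O)/[C:5]([CH:7]=[CH2:3])=[CH:1]\C.[N:8]#[N:6]`

Read from left to right, both reactions drawn here are of one class: each is a retro-Diels-Alder loss of dinitrogen from a 3,6-dihydropyridazine to a diene.

The ethoxycarbonyl member and the propanoyl member share one skeleton: a six-membered ring of four carbons and two adjacent nitrogens. Round the ring, C1 bears a methyl group and a hydrogen and is bonded to N6, N6 is double-bonded to N8, N8 is bonded to the methylene carbon C3, C3 is bonded to C7, C7 is double-bonded to C5, and C5 is bonded to C1. Two bonds break in both reactions, C3-N8 and C1-N6, and no bond forms between atoms that were apart. In the same step C3-C7 rises to a double bond, C5-C1 rises to a double bond, C7-C5 drops to a single bond, and N6-N8 rises to a triple bond. The one group that is changed sits on C5: an ethoxycarbonyl group in the ethoxycarbonyl member, a propanoyl group in the propanoyl member, each attached through its carbonyl carbon. C5 keeps its three neighbours and is directly bonded to C1, which loses its bond to N6. The products are dinitrogen, from N6 and N8, and an open-chain diene that carries the methyl group on C1, a methylene end at C3 and the changed group on C5.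

The kind of energy and the level stay the same throughout: electronic energy, at B3LYP-D3(BJ)/def2-SVP; a gap is called only where it is larger than 1.0 kcal/mol; both media use one set of geometries, optimised in the gas phase; the zero of both barriers is the reactant at its lowest located minimum.

In the gas phase, the ethoxycarbonyl member has a barrier of 9.5 kcal/mol and the propanoyl member one of 11.6 kcal/mol, a gap of 2.1 kcal/mol with the ethoxycarbonyl member as the lower.

The barriers in a conductor-like polarizable continuum model of acetonitrile are 11.7 kcal/mol for the ethoxycarbonyl member and 13.8 kcal/mol for the propanoyl member; between the two lies a gap of 2.1 kcal/mol, the ethoxycarbonyl member being the lower.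

From the gas phase to the conductor-like model of acetonitrile the ethoxycarbonyl member's barrier moves by +2.2 kcal/mol and the propanoyl member's by +2.2 kcal/mol; the gap, the propanoyl member's barrier less the ethoxycarbonyl member's, stays at +2.1 kcal/mol: unchanged to the tenth.

Taking the counted pairs of the class together, 315 pairs of 253 reactions, a single barrier moves by a median of 1.9 kcal/mol, the gap of a pair by a median of 0.4 kcal/mol, signs left aside; eight of ten gaps stay within 0.8 kcal/mol; 144 of the pairs have a gap that is called in the gas phase: in the conductor-like model of acetonitrile the order is kept in 124 of these, turned round in 1 and too close to call in 19; this pair is one of those counted.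

If a further pair of this class is in question, the gap in the gas phase carries over to the conductor-like model of acetonitrile as it is, within 0.8 kcal/mol in eight cases of ten; the barriers themselves move at least twice as far: 1.9 kcal/mol in the median against 0.4 kcal/mol; what is counted is what the change of medium does to a pair's gap, not the error of the continuum model.

This pair's own move of the gap, 0.0 kcal/mol, lies within the 0.8 kcal/mol that covers eight cases of ten; the pair's order holds: the ethoxycarbonyl member has the lower barrier in the gas phase and in the conductor-like model of acetonitrile.

How often such an estimate holds was counted on some computed cases of the class; for further cases it may hold less often.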